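How high is the barrier of this step at each of three levels of theory, when the geometries come from one of them and the other two are single points on those geometries?

The reaction as drawn is `FC(F)(F)/[CH:1]=[CH:8]/[CH:4]=[CH2:3].CN(C)C(=O)C[CH:7]=[O:6]>>CN(C)C(=O)C[C@H:7]1[CH2:3][CH:4]=[CH:8][C@@H:1](C(F)(F)F)[O:6]1`. C1 carries the trifluoromethyl group and is joined by a double bond to C8, while C3 is the methylene end of the chain, double-bonded to C4. In the other molecule, C7 is the carbonyl carbon of the aldehyde, double-bonded to O6, and it bears a hydrogen and a methylene link to the dimethylamide group. Two bonds form, C3-C7 and C1-O6, and they close a six-membered ring that holds one oxygen, with the trifluoromethyl group on C1 and the amide side chain on C7. In that ring C4-C8 rises to a double bond. C3-C4 drops to a single bond, as do C8-C1 and C7-O6. As drawn, from left to right, this step is a hetero-Diels-Alder reaction of a diene with a heterodienophile.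

At the saddle point the reacting atoms form a ring of six atoms, and the shape is endo. This saddle point and the minima on both sides were optimised at B3LYP-D3(BJ)/def2-SVP; each other level is a single point on those geometries. Three questions stand open. What barrier does each level give? What reaction energy goes with each? By how much does the barrier at each single point differ from the one at the geometry's own level?

What follows is electronic energy at B3LYP-D3(BJ)/def2-SVP in the gas phase, with each barrier counted from the separated molecules, wherever nothing else is named. Here the calculation finds a barrier of 15.9 kcal/mol above the separated molecules, in electronic energy at B3LYP-D3(BJ)/def2-SVP in the gas phase. The first single point gives a barrier of 22.9 kcal/mol above the separated molecules, in electronic energy at B3LYP-D3(BJ)/def2-TZVP//B3LYP-D3(BJ)/def2-SVP in the gas phase. The second single point brings a barrier of 23.9 kcal/mol above the separated molecules, in electronic energy at M06-2X/def2-TZVP//B3LYP-D3(BJ)/def2-SVP in the gas phase.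

Now the two sides of the drawn equation. At the geometry's own level the step has a reaction energy of -29.3 kcal/mol between the separate, relaxed molecules of the two sides, in electronic energy at B3LYP-D3(BJ)/def2-SVP in the gas phase. The first single point yields a reaction energy of -20.2 kcal/mol between the separate, relaxed molecules of the two sides, in electronic energy at B3LYP-D3(BJ)/def2-TZVP//B3LYP-D3(BJ)/def2-SVP in the gas phase. For the second single point the entry is a reaction energy of -29.2 kcal/mol between the separate, relaxed molecules of the two sides, in electronic energy at M06-2X/def2-TZVP//B3LYP-D3(BJ)/def2-SVP in the gas phase.

Now the differences in the barrier, in the same order of levels. Set against B3LYP-D3(BJ)/def2-SVP, B3LYP-D3(BJ)/def2-TZVP//B3LYP-D3(BJ)/def2-SVP raises the barrier, counted from the separated molecules, by 7.0 kcal/mol; both barriers are in electronic energy in the gas phase. For the second single point, set against B3LYP-D3(BJ)/def2-SVP, M06-2X/def2-TZVP//B3LYP-D3(BJ)/def2-SVP raises the barrier, counted from the separated molecules, by 8.0 kcal/mol; both barriers are in electronic energy in the gas phase.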